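Start with what sits on the reacting atoms in `C[B:7](C)[CH2:6]/[CH:9]=[CH:4]\c1ccc([N+](=O)[O-])cc1>>C[B:7](C)[C@H:4](c1ccc([N+](=O)[O-])cc1)[CH:9]=[CH2:6]`. Boron B7 carries two methyl groups and the methylene carbon C6. C6 is joined to C9, which bears one hydrogen, and C9 is double-bonded to C4, which bears one hydrogen and a para-nitrophenyl ring. The double bond is drawn cis: C6 and the aryl ring stand on the same side of it. The step drawn here, read from left to right, is a 1,3-borotropic shift of an allylboron compound.

Keep the cast straight: the three-carbon chain reads C6, C9, C4, with boron at the C6 end in the reactant. The nitro group sits para to C4 on the ring, and its formal charges, plus on nitrogen and minus on one oxygen, are the only ones in the molecule. Nothing in that ring or in the nitro group changes a bond here.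

Now the bond changes. B7-C6 breaks. B7-C4 forms. C6-C9 rises to a double bond. C9-C4 drops to a single bond. No hydrogen changes its carbon, and both methyl groups stay on boron, which has three substituents on each side of the arrow.

What's new in the product: C4 bears boron, the aryl ring, one hydrogen and C9, four different groups, and it is a stereocentre, drawn with one definite configuration. C6 is now a bare methylene end of a terminal alkene.

On geometries from B3LYP-D3(BJ)/def2-SVP throughout: electronic energies in the gas phase, with barriers from the reactant at its lowest located minimum. This step's barrier is 18.8 kcal/mol at B3LYP/def2-SVP and 16.7 kcal/mol at B3LYP-D3(BJ)/def2-SVP: it moves by -2.1 kcal/mol. The 49 steps of its class computed alike show -2.5 kcal/mol in the median for that change, eight of ten between -3.0 kcal/mol and -1.6 kcal/mol: this step lies inside that span. Add the class's median to a barrier at B3LYP/def2-SVP: in eight of ten or more of these steps the sum lay within 0.9 kcal/mol of the barrier at B3LYP-D3(BJ)/def2-SVP; on a next step of the class allow for as much. For this step the sum is 16.3 kcal/mol and the barrier at B3LYP-D3(BJ)/def2-SVP 16.7 kcal/mol: 0.4 kcal/mol apart, within the allowance; taken as it is, the barrier at B3LYP/def2-SVP misses that at B3LYP-D3(BJ)/def2-SVP by 2.1 kcal/mol; this step is one of the 49 steps counted.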